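The forecaster thought at once of a plain displacement at a saturated carbon. The structures as drawn leave little else to do: `C[C:8](=O)[O-:5].C1CC1[CH2:3][Br:2]>>C[C:8](=O)[O:5][CH2:3]C1CC1.[Br-:2]`. An acetate anion meets a primary bromide whose methylene carbon hangs on a cyclopropane ring, and the products are the ester and free bromide. The new bond O5-C3 forms, and the bond C3-Br2 breaks. For naming the two, partner A is `C[C:8](=O)[O-:5]`, which bears O5 and C8, and partner B is `[Br:2][CH2:3]C1CC1`, which bears Br2 and C3.

The forecaster pictured the oxygen coming in opposite to the bromine, with the two roughly in line across the carbon. It reasoned that the small ring next to the reacting carbon would get in the way about as an ordinary alkyl group would. The forecaster judged acetate to be a weakly basic oxygen anion with its charge spread out, and it thought of bromide as a good leaving group. It reasoned that the polar aprotic continuum would leave the anion without specific solvent contacts, so the barrier should be moderate when counted from the complex of the two. On the geometry, the forecaster expected the bond to bromine to be stretched beyond its usual length. It expected the incoming oxygen to stand off the carbon by a similar margin beyond the ester bond length. The forecaster argued that the two partial bonds would be balanced against each other, so it guessed a central transition state.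

Now to the optimised saddle point, starting with the distances. At the oxygen side the structure has O5-C3 at 2.35 Å at the transition state, against O5-C3 at 1.45 Å at the product end of the path. On that distance, the blind forecast of 2.00 Å for O5-C3 at the transition state came out 0.35 Å too short. At the bromine side the calculation finds C3-Br2 at 2.56 Å, to be set beside C3-Br2 at 2.02 Å at the reactant end of the path. The blind forecast of 2.45 Å for C3-Br2 at the transition state came out 0.11 Å too short, which counts as a hit. The three atoms make an angle O5-C3-Br2 of 155° at the transition state, and the structure carries a single imaginary frequency of 268i cm-1.

Lengths say where the atoms are; how much bonding is left between them is a separate question. A word on bookkeeping: charges are IAO charges and bond orders are Wiberg bond orders in the IAO basis, at B3LYP-D3(BJ)/ma-def2-SVP (with p functions on hydrogen). The saddle point shows a bond order of 0.18 for O5-C3 at the transition state and a bond order of 0.43 for C3-Br2. Put as progress, O5-C3 stands at 21% of its change in bond order, while C3-Br2 stands at 53% of its change in bond order. In the calculation at the transition state, C3-Br2 is further along than O5-C3. The charge on the leaving atom goes along: the computed values are Br2 with a charge of -0.19 e at the reactant end of the path and Br2 with a charge of -0.67 e at the transition state. For the attacking atom they are O5 with a charge of -0.73 e at the reactant end of the path and O5 with a charge of -0.63 e at the transition state. Between the two molecules, partner A has given up 0.18 e of charge at the transition state. Averaging over both bonds, on average the two forming and breaking bonds stand at 37% of their change in bond order at the transition state. As to where the saddle point lies along the way, the blind forecast that the transition state would be central does not hold: the transition state is early.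

What remains is the height of the climb. The convention for the energies is this: barriers are counted from the complex of the two partners; the geometries were optimised in that medium too; unless something else is named they are given in electronic energy, in a conductor-like polarizable continuum model of acetonitrile, at ωB97M-V/def2-TZVP//B3LYP-D3(BJ)/ma-def2-SVP (with p functions on hydrogen). From end to end the step has a reaction energy of -24.4 kcal/mol in electronic energy between the minima at the two ends of the path at ωB97M-V/def2-TZVP//B3LYP-D3(BJ)/ma-def2-SVP (with p functions on hydrogen) in a conductor-like polarizable continuum model of acetonitrile. For the climb itself the computed path has a barrier in electronic energy above the complex of the two partners at ωB97M-V/def2-TZVP//B3LYP-D3(BJ)/ma-def2-SVP (with p functions on hydrogen) in a conductor-like polarizable continuum model of acetonitrile that comes to 14.5 kcal/mol. Against that number, the blind forecast of 20.0 kcal/mol for the barrier in electronic energy above the complex of the two partners at ωB97M-V/def2-TZVP//B3LYP-D3(BJ)/ma-def2-SVP (with p functions on hydrogen) in a conductor-like polarizable continuum model of acetonitrile came out 5.5 kcal/mol too high.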